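`[Cu:4]<-1(<-[P:5](C)(C(C)(C)C)C(C)(C)C)(<-[CH2:1]=[CH:3]1Cn1cc(C(OCC)OCC)nn1)[B:2]1OC(C)(C)C(O1)(C)C`

We begin with the organic partner, an allyl triazole, and we find it held on copper through its terminal alkene, C1-C3, in the copper boryl alkene complex `[Cu:4]<-1(<-[P:5](C)(C(C)(C)C)C(C)(C)C)(<-[CH2:1]=[CH:3]1Cn1cc(C(OCC)OCC)nn1)[B:2]1OC(C)(C)C(O1)(C)C>>[Cu:4]([C@H:3](Cn1nnc(c1)C(OCC)OCC)[CH2:1][B:2]1OC(C)(C)C(O1)(C)C)<-[P:5](C)(C(C)(C)C)C(C)(C)C`. C1 is the terminal methylene carbon of that alkene. C3 carries the side chain, a methylene that leads to a ring nitrogen of the triazole, and the triazole carries a diethyl acetal on one of its ring carbons. Now we look at what else sits on the metal. B2 is the boron of a pinacol boronate, and it sits directly on Cu4. In the starting complex Cu4 bears di-tert-butylmethylphosphine. P5 is the atom through which that ligand reaches the metal. All three points were calculated as singlets.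

We write the change in one line on the board. In kind, the step is an insertion of an alkene into a copper-boron bond that leaves copper on the inner carbon. In the drawing C1-B2 forms while Cu4-B2 and Cu4-C1 break. C3 keeps its hold on Cu4, and at the end it is a stereocentre carrying copper, hydrogen, the triazolylmethyl side chain and the methylene that now holds the boronate. OrbMol v2 (a neural network potential) gave the energies and structures; OrbMol v2 imitates ωB97M-V/def2-TZVPD, and a small network trained at that level on similar steps corrected geometries and energies alike. The direction of addition was set by the drawing and not chosen by the calculation, and the direction with Cu4 on C1 is not part of this account. No other reactive group of the molecule was examined. Just this one step of the cycle was computed.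

The drawing leaves us with open questions. How far does Cu4-B2 stretch by the saddle point? Does Cu4-C1 let go before the saddle point or after it? What becomes of the alkene C3-C1 along the way? How far up and how far down does the energy run?

We take the bond to boron first. Cu4-B2 goes from 2.03 Å at the start to 2.09 Å at the saddle point. Next comes the carbon that leaves the metal. At the saddle point Cu4-C1 reads 1.99 Å; it is 2.01 Å at the start and 2.88 Å at the end. Then we turn to the alkene itself. C3-C1 is 1.39 Å at the start, 1.49 Å in the transition state and 1.54 Å at the end. Now we follow the carbon that stays on copper. Cu4-C3 is 2.06 Å at the start, 2.00 Å at the saddle point and 1.96 Å at the end. The phosphine completes the set. At the start Cu4-P5 is 2.25 Å, at the transition state 2.19 Å, at the end 2.23 Å. Last comes the new bond. At the end C1-B2 reads 1.56 Å. No length is given for C1-B2 at the saddle, where the method is less certain.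

We turn to the energies. Energies are gas-phase electronic energy, measured from the starting minimum. The path passes through a saddle point 8.7 kcal/mol above the start. A single starting conformer stands behind the barrier. The step ends 25.9 kcal/mol below its start, and we are left with an activation barrier of 34.6 kcal/mol for the way back.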